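`Fc1cccc([N:8]=[N+:3]=[N-:5])c1.c1coc([C:2]#[CH:9])n1`

We have two bonds to make on this board, N8-C2 and N5-C9, and the drawing shows none to break. Let us write the whole reaction out, labels and all: `Fc1cccc([N:8]=[N+:3]=[N-:5])c1.c1coc([C:2]#[CH:9])n1>>Fc1cccc(-[n:8]2[n:3][n:5][cH:9][c:2]2-c2ncco2)c1`. On the left we have the azide, a chain of three nitrogens. N8 carries the fluorophenyl ring and is double-bonded to N3, N3 bears the formal positive charge, and N5, at the open end of the chain, bears the formal negative charge. The fluorine on that ring stands meta to the azide. Its partner is the alkyne: C2 and C9 share the triple bond, C2 carries the oxazole ring, and C9 carries the hydrogen. On the right both formal charges are gone from the drawing, and a new five-membered ring stands there. Going round that ring we meet N8, N3, N5, C9 and C2. N5 is the atom that reaches C9, and N8 the atom that reaches C2. Reading the drawing once more, we see the fluorophenyl ring on N8 and the oxazole ring on C2, two neighbouring ring atoms, and C9 keeps its hydrogen.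

As drawn, from left to right, this step is a 1,3-dipolar cycloaddition of an azide to an alkyne.

The path has a single stage.

Now we agree on our terms for the walk along that path. The level is B3LYP-D3(BJ)/def2-SVP in the gas phase, the energies are given in electronic energy and a barrier is counted from the complex of the two partners, unless something else is named. For the bonds, by bond order is meant the Wiberg bond order in the IAO basis, by charge the IAO charge.

Let us keep two pairs of atoms in view from the reactant end onward: N8 with C2, and N5 with C9. Once 2% of the stretch of the path in which the bonds change lies behind, the electronic energy at B3LYP-D3(BJ)/def2-SVP in the gas phase has come to 13.8 kcal/mol above the complex of the two partners; N8-C2 measures 2.51 Å (bond order 0.06), N5-C9 measures 2.42 Å (0.09).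

Where does the transition state lie? The transition state lies at 28% of the stretch of the path in which the bonds change.

How high is the barrier there? The calculation gives a 20.3 kcal/mol barrier at B3LYP-D3(BJ)/def2-SVP in the gas phase, in electronic energy, above the complex of the two partners. Beside it we set a 24.6 kcal/mol barrier at ωB97M-V/def2-TZVP//B3LYP-D3(BJ)/def2-SVP in the gas phase, in electronic energy, above the complex of the two partners.

How far have the two forming bonds come at that saddle point? The two forming bonds have made 22% of their change in bond order at the transition state, on average: by that measure (under 40% early, over 60% late) it is early; where it lies on the way, in per cent of the stretch, is another measure.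

Let us go back to the board and read N8-C2 and N5-C9 at that same place. Once 28% of the stretch of the path in which the bonds change lies behind, the electronic energy at B3LYP-D3(BJ)/def2-SVP in the gas phase has come to 20.3 kcal/mol above the complex of the two partners; N8-C2 measures 2.29 Å (bond order 0.22), N5-C9 measures 2.05 Å (0.36). From the point at 28% of that stretch the energy has 83.2 kcal/mol yet to fall to the minimum at the product end of the path. For the whole step we have a -62.9 kcal/mol reaction energy at B3LYP-D3(BJ)/def2-SVP in the gas phase, in electronic energy, between the minima at the two ends of the path.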